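`C=[CH:9][O:7][C:8](=O)[N:6](C)O`

What barrier does the following step have in two kinds of calculation, and what carries over from it to a next step of its class? As drawn, C9 is a vinyl carbon bearing one hydrogen and a terminal methylene, N6 bears a methyl group and a hydroxy group, and C8 is a carbonyl carbon standing between O7 and N6: `C=[CH:9][O:7][C:8](=O)[N:6](C)O>>C=[CH:9][N:6](C)O.O=[C:8]=[O:7]`. In this step, as in every member of its class, a carbon-nitrogen bond forms, a carbon-nitrogen bond breaks, a carbon-oxygen bond breaks and a carbon-oxygen single bond becomes a double bond; the members are steps that start from one molecule, all from two public data sets and recomputed here. The sorting looks at the changing bonds and at which of them share an atom, at nothing beyond in the molecule; the members hold up to 10 non-hydrogen atoms. The reactant `C=[CH:9][O:7][C:8](=O)[N:6](C)O` is a carbamate: the ester oxygen O7 links C9 to C8, and C8 is joined to N6 as well. No atom in it bears a formal charge. The N6-C9 bond forms, and the C9-O7 and N6-C8 bonds break. The C8-O7 bond rises to a double bond. At the saddle point the reacting atoms N6, C9, O7 and C8 form a ring of four atoms. The products are two molecules: the hydroxylamine `C=[CH:9][N:6](C)O`, in which N6 now bears the vinyl group, and carbon dioxide, `O=[C:8]=[O:7]`, in which C8 has two double bonds to oxygen, one of them to O7. Electronic energies in the gas phase, barriers from the minimum at the reactant end of the path; both levels on geometries from B3LYP-D3(BJ)/def2-SVP. Between B3LYP/def2-SVP and B3LYP-D3(BJ)/def2-SVP this step's barrier moves by -1.6 kcal/mol: from 44.7 kcal/mol to 43.1 kcal/mol. For that change the class's median is -0.9 kcal/mol over 128 steps computed alike; eight of ten lie between -2.0 kcal/mol and -0.4 kcal/mol; this step lies inside that span. A median move of -0.9 kcal/mol is less than the scatter around it: the allowance counts for more than the median; what carries over to a next step computed alike is the barrier at B3LYP/def2-SVP plus the class's median, with an allowance of 1.1 kcal/mol, as an estimate of the barrier at B3LYP-D3(BJ)/def2-SVP: it held in eight of ten or more of these steps. Taken as it is, this step's barrier at B3LYP/def2-SVP misses the one at B3LYP-D3(BJ)/def2-SVP by 1.6 kcal/mol; with the median added the sum reads 43.8 kcal/mol and misses by 0.7 kcal/mol: within the allowance. This step belongs to the 128 steps counted.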